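Question: for the rearrangement `O=[CH:2][C:8]1(O)C[NH:5]1>>O=[C:2]1[NH:5]C[CH:8]1O`, what did a forecast made from the structures alone say about the saddle point and the barrier, and what does the calculation give?

The forecaster's first thought was that a hydrogen and a nitrogen would exchange places over one carbon-carbon bond in a single four-centre event. The forecaster reasoned that an exchange of this kind should be costly, because the hydrogen would have to bridge two carbons while the nitrogen would be partly detached from one carbon and partly attached to the other. It reasoned that the carbonyl carbon would have to change its character from aldehyde to amide in the same motion. The forecaster thought that the hydroxyl group would help only slightly, and it thought that the pull toward the product would do little for the barrier. On the geometry, the forecaster expected the hydrogen to sit roughly between the two carbons, with its old bond to the formyl carbon clearly stretched. The carbon-nitrogen bond was expected to be only moderately elongated, because the forecaster pictured the heavier atom as slower to give way. The forecaster concluded that breaking and making would both be about equally far gone, so that the transition state should be central.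

Now the structures as drawn. The reactant `O=[CH:2][C:8]1(O)C[NH:5]1` has a three-membered ring of C8, a methylene carbon and N5. C8 also carries a hydroxyl group and the formyl group, whose carbon is C2 and whose hydrogen is H2. The product `O=[C:2]1[NH:5]C[CH:8]1O` has a four-membered ring in which the carbonyl carbon C2 is bonded to N5 and to C8, and C8 bears the former H2 next to its hydroxyl group. Four bonds change between the two pictures: C2-H2 breaks, C8-N5 breaks, C8-H2 forms, and N5-C2 forms. The reacting atoms H2, C2, N5 and C8 make up a ring of four at the saddle point.

For that ring the calculation gives lengths of 1.18 Å for C2-H2 and 2.09 Å for C8-N5 and 1.87 Å for C8-H2 and 1.65 Å for N5-C2 at the transition state. A word on terms is needed here: by bond order is meant the Wiberg bond order in the IAO basis, by charge the IAO charge, at B3LYP-D3(BJ)/def2-SVP on the data set's geometries. Of the two breaking bonds, the bond order of C8-N5 at the transition state, 0.15, is smaller than that of C2-H2, 0.71. Of the two forming bonds, the bond order of C8-H2 at the transition state, 0.14, is smaller than that of N5-C2, 0.73. Expressed as shares of the change, C8-N5 stands at 86% of its change in bond order at the transition state, and N5-C2 stands at 60% of its change in bond order. For the two bonds to hydrogen, C2-H2 stands at 21% of its change in bond order, and C8-H2 stands at 15% of its change in bond order. The forecaster's guess that the nitrogen would be slower to give way than the hydrogen therefore does not hold. Over the whole set, on average the four forming and breaking bonds stand at 46% of their change in bond order. The charges at the two ends of the breaking ring bond come out as C8 with a charge of 0.30 e and N5 with a charge of -0.45 e.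

The question of height comes next, and with it a convention: energies are given in electronic energy at B3LYP-D3/TZVP in the gas phase, unless something else is named, and a barrier is counted from the reactant as the data set optimised it on its own. The RGD1 data set gives the energies, at B3LYP-D3/TZVP; ours, on the set's geometries, are the bond orders and charges, at B3LYP-D3(BJ)/def2-SVP; the set assigned the saddle point to this reaction with a trained classifier, and it reports no path followed from it at a DFT level. The data set lists this step in the opposite direction: the side told here as the reactant is the one that it lists as the product, and the barrier told here is counted from the data set's own energies of the saddle point and of that side. For the step as told here the calculation gives a 53.3 kcal/mol barrier in electronic energy at B3LYP-D3/TZVP in the gas phase (above the reactant as the data set optimised it on its own). Between the two sides it gives a reaction energy of -21.4 kcal/mol in electronic energy at B3LYP-D3/TZVP in the gas phase (between the molecules of the two sides, each as the data set optimised it on its own). The way back has a reverse barrier of 74.7 kcal/mol in electronic energy at B3LYP-D3/TZVP in the gas phase (above the product as the data set optimised it on its own).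

The verdicts follow, item by item. On the bond from the formyl carbon to its hydrogen: the blind forecast of 1.38 Å for C2-H2 at the transition state is 0.20 Å longer than the calculated value. On the ring bond to nitrogen: the forecast of 1.95 Å for C8-N5 is 0.14 Å shorter than the calculated value and counts as a hit. On the place of the saddle point between the two sides: the blind forecast that the transition state would be central holds: the transition state is central. On the height: the blind forecast of 58.0 kcal/mol for the barrier in electronic energy at B3LYP-D3/TZVP in the gas phase (above the reactant as the data set optimised it on its own) lies 4.7 kcal/mol over the calculated value.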